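Question: in `C=CC[N:2]=[N+:7]=[N-:5].c1coc(C[C:9]#[CH:4])n1>>C=CC[n:2]1[n:7][n:5][c:9](Cc2ncco2)[cH:4]1`, which bonds between the labelled atoms have to be made and broken, and what are the molecules on each side?

As drawn, from left to right, this step is a 1,3-dipolar cycloaddition of an azide to an alkyne.

N2-C4 and N5-C9 have to be made, and these two new bonds join the two reactants. Nothing has to be broken outright. N2-N7, drawn double in the azide, drops to a single bond. C4-C9, the triple bond of the alkyne, ends as the ring bond between the two carbons. The left side holds two molecules. The first is allyl azide, a chain of three nitrogens in which N2 bears the allyl group, N7 carries a formal positive charge and N5 a formal negative charge. The second is a terminal alkyne: C4 bears a hydrogen, and C9 bears a methylene group that links it to an oxazole ring, at the ring carbon between oxygen and nitrogen. The right side holds one molecule, a triazole, with a five-membered ring of three adjacent nitrogens and two adjacent carbons. Its ring atoms run N2, N7, N5, C9, C4, with N7 and N5 now formally neutral.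

Reaction energies are differences between the separate, relaxed molecules of the two sides; the comparison is of electronic energies in the gas phase; one set of geometries, optimised at B3LYP-D3(BJ)/def2-SVP, serves both levels. For this step the calculation gives a reaction energy of -72.0 kcal/mol at B3LYP/def2-SVP and of -78.4 kcal/mol at B3LYP-D3(BJ)/def2-SVP: a shift of -6.4 kcal/mol. Among the 427 steps counted for this class, the median shift is -6.7 kcal/mol and eight of ten fall between -8.2 kcal/mol and -5.3 kcal/mol; this step, one of those counted, lies inside that span. As to a further step of the class, take 6.7 kcal/mol off the value at B3LYP/def2-SVP, and the result estimates that step's reaction energy at B3LYP-D3(BJ)/def2-SVP, give or take 1.5 kcal/mol, that span's farthest reach from its median; the margin is on the shift between the two levels alone, not on how accurate either level is. Applied to this step, the rule turns -72.0 kcal/mol into -78.7 kcal/mol (less 6.7 kcal/mol); at B3LYP-D3(BJ)/def2-SVP the calculation gives -78.4 kcal/mol; the difference, 0.3 kcal/mol, is inside the margin.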